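The groups on the reacting atoms can be read straight off the drawing of the step, `C[O:2][C:7]1(C)C[CH2:9][C:8]1(C)O>>C[O:2][C:8](C)(O)[C:7]1(C)C[CH2:9]1`. In this step, as in every member of its class, a carbon-carbon bond forms, a carbon-oxygen bond forms, a carbon-carbon bond breaks and a carbon-oxygen bond breaks; the members are steps that start from one molecule, all from two public data sets and recomputed here. The sorting looks at the changing bonds and at which of them share an atom, at nothing beyond in the molecule; the members hold up to 10 non-hydrogen atoms.

The reactant is a cyclobutane, and two neighbouring ring carbons carry all of its substituents. C7 bears a methoxy group, attached through O2, and a methyl group. Its ring neighbour C8 bears a hydroxyl group and a methyl group. The other two ring atoms are methylene carbons: C9 is bonded to C8, and an unlabelled methylene links C9 to C7. C9 bears two hydrogens. Four bonds change. C8-C9 breaks and C7-C9 forms, which hands the methylene C9 from C8 over to C7. C7-O2 breaks and C8-O2 forms, which hands the methoxy group the opposite way, from C7 over to C8. At the saddle point, C7, C9, C8 and O2 make up a ring of four atoms. New in the product is a cyclopropane built from C7, C9 and the unlabelled methylene, with C7 as its substituted corner. C7 now bears its methyl group and C8 as a side carbon, and C8 holds a methyl, a hydroxyl and the methoxy group.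

The geometries come from B3LYP-D3(BJ)/def2-SVP; the barriers, electronic energies in the gas phase, count from the minimum at the reactant end of the path. Between M06-2X/def2-TZVP and ωB97M-V/def2-TZVP this step's barrier moves by -0.4 kcal/mol: from 87.1 kcal/mol to 86.7 kcal/mol. In its class, 95 steps computed alike, the same change comes to -1.0 kcal/mol in the median and to between -2.8 kcal/mol and -0.1 kcal/mol in eight of ten: this step lies inside that span. The class's median move, -1.0 kcal/mol, is smaller than the allowance, so it is the allowance that counts; for a next step of this class computed alike, add the class's median to its barrier at M06-2X/def2-TZVP and allow 1.8 kcal/mol either way for the barrier at ωB97M-V/def2-TZVP: the sum lay that near in eight of ten or more of the steps counted. 0.4 kcal/mol is this step's miss with nothing added, 0.6 kcal/mol its miss with the median added (87.1 kcal/mol gives 86.1 kcal/mol, against 86.7 kcal/mol at ωB97M-V/def2-TZVP); the second is within the allowance; for this one step adding the median widens the miss. This step belongs to the 95 steps counted.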